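`C1CC([C:9]2(C3CCC3)[N:1]=[N:7][CH2:2][S:5]2)C1`

Let me read the drawing. C9 carries two cyclobutyl groups and is bonded to N1 and S5. Each cyclobutyl group is a four-membered carbon ring. C2 is a methylene group, bonded to N7 and S5. S5 is the only sulfur, and it sits between C9 and C2. N1 and N7 are joined by a double bond. C9 bears no hydrogen, and C2 bears two. The reactant holds a five-membered ring.

Here is the step: `C1CC([C:9]2(C3CCC3)[N:1]=[N:7][CH2:2][S:5]2)C1>>C1CC([C-:9](C2CCC2)[S+:5]=[CH2:2])C1.[N:1]#[N:7]`

The step drawn here, read from left to right, is a loss of dinitrogen from a 2,5-dihydro-1,3,4-thiadiazole to a reactive thiocarbonyl ylide, which goes on to a thiirane in the Barton-Kellogg olefination.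

Now I list what changes. C2-N7 breaks. N1-C9 breaks. That is two bonds broken, and the atoms N1 and N7 leave as dinitrogen. C2-S5 rises to a double bond, and N1-N7 rises to a triple bond. In the other product, C9, S5 and C2 form a chain of three atoms with S5 in the middle. S5 bears a formal positive charge there, and C9 a formal negative charge. The two cyclobutyl groups stay on C9. The drawing shows no new connection between atoms: C2 and S5 are already bonded, C9 and S5 too, N1 and N7 too. I commit to that list.

Next I fix the conventions for the walk along the path. Bond orders are Wiberg bond orders in the IAO basis. What follows is electronic energy at B3LYP-D3(BJ)/def2-SVP in the gas phase wherever nothing else is named, with each barrier counted from the minimum at the reactant end of the path.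

The atoms to watch are C2, N7, N1 and C9. I look at C2-N7 and N1-C9. In the calculation, 2% into the stretch of the path in which the bonds change, the electronic energy at B3LYP-D3(BJ)/def2-SVP in the gas phase stands at 7.4 kcal/mol above the minimum at the reactant end of the path; C2-N7 is 1.49 Å long (bond order 0.98), N1-C9 is 1.60 Å long (0.89).

Where does the transition state lie? The transition state lies at 42% of the stretch of the path in which the bonds change.

How high is the climb to it? The climb comes out as a 28.8 kcal/mol barrier at B3LYP-D3(BJ)/def2-SVP in the gas phase, in electronic energy, above the minimum at the reactant end of the path. A second level gives a 32.2 kcal/mol barrier at ωB97M-V/def2-TZVP//B3LYP-D3(BJ)/def2-SVP in the gas phase, in electronic energy, above the minimum at the reactant end of the path.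

Is the transition state early, central or late? Early or late is judged here by the bond orders: on average the two breaking bonds have come 55% of their way at the transition state (early under 40%, late over 60%), which makes it central; the place on the way, in per cent of the stretch, is a second measure. Along the path the bonds change in one stage.

I turn to C2-N7 and N1-C9 once more. Along the computed path, 97% into the stretch of the path in which the bonds change, the electronic energy at B3LYP-D3(BJ)/def2-SVP in the gas phase stands at 14.6 kcal/mol above the minimum at the reactant end of the path; C2-N7 is 2.80 Å long (bond order 0.06), N1-C9 is 2.64 Å long (0.06).

From the point at 97% of that stretch the energy has 4.7 kcal/mol yet to fall to the minimum at the product end of the path. The step has a reaction energy of 9.9 kcal/mol at B3LYP-D3(BJ)/def2-SVP in the gas phase, in electronic energy, between the minima at the two ends of the path. On the same geometries the more reliable ωB97M-V/def2-TZVP gives this step a reaction energy of +5.4 kcal/mol.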